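Read off the drawing. On one side stands `C/[N+:7]([CH2-:5])=[CH:1]\C`: C5 is a bare methylene end, C1 carries a methyl group, and N7 between them carries a methyl group too. As drawn, C1 and N7 share a double bond, N7 has the formal plus charge and C5 the formal minus charge. On the other side stands the alkyne `C[C:2]#[C:9]c1ccccn1`: C2 carries a methyl group, and C9 carries the pyridyl ring, attached through the ring carbon next to the ring nitrogen.

The alkyne can be met two ways round. Path 2 is `C/[N+:7]([CH2-:5])=[CH:1]\C.C[C:2]#[C:9]c1ccccn1>>C[N:7]1[CH2:5][C:2](C)=[C:9](c2ccccn2)[C@@H:1]1C`. It makes C1-C9 and C5-C2. Path 1 is `C/[N+:7]([CH2-:5])=[CH:1]\C.C[C:2]#[C:9]c1ccccn1>>C[N:7]1[CH2:5][C:9](c2ccccn2)=[C:2](C)[C@H:1]1C`. It makes C1-C2 and C5-C9. Either way two bonds form, a five-membered ring closes, C1-N7 drops to a single bond, and C2-C9 drops to a double bond. On path 2 the pyridyl-bearing carbon ends up bonded to C1; on path 1 it ends up bonded to C5.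

The forecaster reasoned that the pyridyl ring would pull electron density toward C9 and leave C2 as the more electrophilic end of the triple bond. It thought that the methyl group on C1 would push frontier density toward C5. The forecaster argued that C5 should be the most nucleophilic end of the dipole. It reasoned that C5 and C2 should therefore be the natural pair, on path 2. The forecaster thought that path 1 would bring two methyl groups onto neighbouring centres at C1-C2. It reasoned that path 2 would set the C1 methyl beside the flat pyridyl ring, which could rotate away. The forecaster judged that both effects would be modest. The forecaster expected that path 2 would have the lower barrier.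

The setting, unless another is named: electronic energy, ωB97M-V/def2-TZVP//B3LYP-D3(BJ)/def2-SVP, the gas phase, with a barrier measured from the separated molecules. On the two barriers, the blind forecast that path 2 would have the lower barrier holds: the barrier in electronic energy above the separated molecules at ωB97M-V/def2-TZVP//B3LYP-D3(BJ)/def2-SVP in the gas phase on path 1, -2.2 kcal/mol, is higher than that on path 2, -4.5 kcal/mol. The blind forecast of 1.5 kcal/mol for the gap by which path 2 would lie below the other, both barriers taken in electronic energy above the separated molecules at ωB97M-V/def2-TZVP//B3LYP-D3(BJ)/def2-SVP in the gas phase, came out 0.8 kcal/mol too small, which counts as a hit. Path 2 is favoured over path 1, of the paths computed, and the barrier in electronic energy above the separated molecules at ωB97M-V/def2-TZVP//B3LYP-D3(BJ)/def2-SVP in the gas phase of path 2 lies 2.3 kcal/mol below that of path 1.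

Now the transition states, each holding a ring of five reacting atoms: C1, N7, C5, C2 and C9. Path 2 to begin with: C1-C9 at the transition state of path 2, 2.78 Å, is longer than C5-C2, 2.46 Å. Path 1 next: C5-C9 at the transition state of path 1, 2.61 Å, is longer than C1-C2, 2.46 Å.

How far have the forming bonds come? Bond orders are Wiberg bond orders in the IAO basis, at B3LYP-D3(BJ)/def2-SVP. Side by side, the mean share of their change in bond order that the two forming bonds have made at the transition state of path 1, 16%, and that at the transition state of path 2, 13%, are about the same. The transition state is early in both paths.

Next question: the synchronicity. The synchronicity at the transition state of path 2, 0.65, is smaller than that at the transition state of path 1, 0.80.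

Then the two products, `CC1=C(c2ccccn2)[C@H](C)N(C)C1` and `CC1=C(c2ccccn2)CN(C)[C@@H]1C`. The reaction energy in electronic energy between the separate, relaxed molecules of the two sides at ωB97M-V/def2-TZVP//B3LYP-D3(BJ)/def2-SVP in the gas phase on path 1, -92.4 kcal/mol, and that on path 2, -92.4 kcal/mol, are about the same.

Worth keeping beside those figures: the barrier in electronic energy above the separated molecules at B3LYP-D3(BJ)/def2-SVP in the gas phase on path 2, -8.7 kcal/mol, is lower than that on path 1, -5.7 kcal/mol.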